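What happens at the reacting atoms in the step `[nH]1c(C)c(c(CC)c1C(=O)N(C[CH:9]=[CH2:7])c1[c:6]c(ccc1O)S(=O)(N1CCCC1)=O)C(C)=O>>[C@@H:9]1([CH2:7])[c:6]2c(c(ccc2S(=O)(=O)N2CCCC2)O)N(C(c2[nH]c(c(c2CC)C(C)=O)C)=O)C1`, and how high is its barrier?

In the reactant, the ring carbon C6 carries the unpaired electron. One neighbour of C6 bears the sulfonyl group. The other neighbour bears the amide nitrogen, and the ring carbon next to that one bears the hydroxyl group. The same nitrogen carries the acyl group of the pyrrole and the allyl group, whose methylene links it to C9, and C9 is double-bonded to the terminal carbon C7. In kind, the step is a five-membered ring closure by an aryl radical on an allyl group.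

Which atom of the double bond does C6 reach? The drawn product answers that: C6 bonds to C9, the inner carbon, and C7 stays outside the new ring. The C9-C6 bond forms, C7-C9 becomes single, and nothing breaks. In the product, C7 is a methylene carbon carrying the unpaired electron.

What do the two changing bonds look like at the saddle point? The reactant has C7-C9 at 1.32 Å at the path's start. The transition state shows C9-C6 of length 2.30 Å at the saddle point and a C7-C9 distance of 1.35 Å at the saddle. The product has C9-C6 measuring 1.54 Å at the product end of the path and a C7-C9 distance of 1.49 Å in the path's last minimum.

How high is the barrier, and where does the step finish in energy? For the answer, barriers count from the path's first minimum, in gas-phase electronic energy. Behind both energies and geometries stands OrbMol v2, which is a neural network potential. The calculation gives a 5.2 kcal/mol barrier for this ring closure. Closing the ring comes with a -26.2 kcal/mol reaction energy, from one end of the path to the other. One initial conformer stands behind the barrier. The potential was built to copy ωB97M-V in def2-TZVPD.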